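What happens in `Br[C:5]#[CH:6].C[BH:1]C>>C[B:1](C)[C:5](Br)=[CH2:6]`, and what barrier does the step have?

The bonds to make are C5-B1 and C6-H1, and the bond to break is B1-H1. The step drawn here, read from left to right, is a hydroboration of an alkyne by a free monomeric borane, boron and hydrogen adding to one side over four centres. The alkyne is `[CH:6]#[C:5]Br`, bromoacetylene: C5 bears the bromine and C6 bears one hydrogen, with a triple bond between them. The borane is `C[BH:1]C`, dimethylborane: B1 bears two methyl groups and H1, which gives it three neighbours in all. In the product `[CH2:6]=[C:5](Br)[B:1](C)C`, C5 bears the bromine and B1, C6 is a methylene end with the former H1 as its second hydrogen, B1 holds C5 where H1 stood, and C5-C6 is drawn as a double bond.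

Geometries from B3LYP-D3(BJ)/def2-SVP; on them electronic energies in the gas phase, barriers from the separated molecules. This step's barrier is 8.3 kcal/mol at B3LYP/def2-SVP and 2.0 kcal/mol at B3LYP-D3(BJ)/def2-SVP: it moves by -6.3 kcal/mol. Of its class 67 steps are computed alike: for them that move has a median of -6.1 kcal/mol, and eight of ten lie between -8.1 kcal/mol and -5.0 kcal/mol: this step lies inside that span. The barrier at B3LYP-D3(BJ)/def2-SVP of a next step computed alike is estimated by its barrier at B3LYP/def2-SVP with the class's median added, give or take 2.0 kcal/mol: eight of ten or more of the counted steps lay inside. If nothing is added, this step's barrier at B3LYP/def2-SVP is 6.3 kcal/mol off the one at B3LYP-D3(BJ)/def2-SVP; the sum with the median, 2.2 kcal/mol, is 0.2 kcal/mol off, within the allowance. This step belongs to the 67 steps counted.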